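The molecule `CCC=[C:7]=[O:5]` is a ketene whose end carbon carries an ethyl group and one hydrogen atom. Next to that end carbon stands C7, the central carbon of the chain, double-bonded to O5. The molecule `CO[C:4](C)=[C:1]=O` is a ketene as well, and here the end carbon, C4, carries a methoxy group and a methyl group. C4 is double-bonded to the central carbon C1, and C1 is double-bonded to an oxygen atom of its own, which stays outside the new ring. No hydrogen sits on C1, C4, C7 or O5.

The whole change is drawn as `CCC=[C:7]=[O:5].CO[C:4](C)=[C:1]=O>>CC/C=[C:7]1\[O:5][C:1](=O)[C@@:4]1(C)OC`. Two bonds form in this step. C4-C7 forms between the end carbon that bears methoxy and methyl and the central carbon of the ethyl-bearing molecule, and C1-O5 forms between the central carbon of the methoxy-bearing molecule and the oxygen of the ethyl-bearing molecule. In the same step, C4-C1 drops to a single bond and C7-O5 drops to a single bond. Neither pair of atoms comes apart, so all four atoms stay linked in one cycle.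

The product is `CC/C=[C:7]1\[O:5][C:1](=O)[C@@:4]1(C)OC`, a four-membered cyclic ester. Its ring holds one oxygen atom and three carbon atoms. Read around the ring, the sequence is C7, O5, C1, C4. C1 keeps its outer oxygen as a carbonyl group, and with the ring oxygen O5 it makes up the ester linkage. C4 is now a stereocentre that bears the methyl and the methoxy group, and it stands in the ring between C1 and C7. C7 keeps a double bond to its former end carbon, which lies outside the ring and still carries the ethyl group and the hydrogen atom.

As drawn, this reaction is a [2+2] cycloaddition of two ketenes to a 4-alkylidene beta-lactone (the diketene type); a card of that class is counted over 30 such reactions that we have computed ourselves, each with a path that joins its two ends; all of them pair ketene or a monosubstituted ketene with a disubstituted ketene, come from parent structures in which the group on the end carbon of one ketene and the second group, beside methyl, on the end carbon of the other are varied, and have 11 to 14 non-hydrogen atoms in all. The level is ωB97M-V/def2-TZVP//B3LYP-D3(BJ)/def2-SVP in the gas phase, the energies are electronic, and a barrier counts from the separated molecules. The card's median barrier is 16.6 kcal/mol, and eight of ten of its barriers lie between 10.9 kcal/mol and 21.1 kcal/mol. With each member left out in turn, the median of the others misses its barrier by 3.7 kcal/mol on the mean and comes within two kcal/mol for 33% of them. For this reaction the estimate, the median of the other members, is 16.7 kcal/mol. The barrier from the calculation itself is 13.4 kcal/mol. Against the card's middle eight tenths this barrier lies inside the span. The estimate is 3.3 kcal/mol too high; this miss is about as large as the card's mean error, 3.7 kcal/mol. At the saddle point, for C4-C7 the card's middle eight tenths run from 1.65 Å to 2.11 Å, the card's estimate is 1.91 Å, the calculated length 1.90 Å; for C1-O5 the card's middle eight tenths run from 2.09 Å to 2.48 Å, the card's estimate is 2.35 Å, the calculated length 2.47 Å. The saddle point is early, judged by how far the bond changes have come.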